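Five reacting atoms form the ring at the saddle point of this step, and for someone who makes molecules that ring is the place to start: `C/[C:2](C(=O)C(F)(F)F)=[S+:3]\[O-:5].CO[C:1]#[C:8]C>>CO[C:1]1=[C:8](C)[O:5][S:3][C@:2]1(C)C(=O)C(F)(F)F`. On the left, C2 carries a methyl group and a carbonyl group with a trifluoromethyl group on it, and it is double-bonded to S3, which in turn holds O5. The partner is an alkyne with a methoxy group on C1 and a methyl group on C8. Read across the arrow, two bonds form: C2-C1 and O5-C8. The C2-S3 bond drops to a single bond, and the triple bond C1-C8 ends up as a double bond in the product. The step drawn here, read from left to right, is a 1,3-dipolar cycloaddition of a sulfine (a thiocarbonyl oxide) to an alkyne. This sulfine has two forms, and this step starts from the one with the larger group on carbon across from the oxygen; its barrier and reaction energy count from that form alone.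

The saddle point and the minima on both sides were optimised at B3LYP-D3(BJ)/def2-SVP, and every other level here is a single point on those structures. How high is the barrier on them? And how far apart do the levels put it? Unless something else is named, barriers are counted from the separated molecules and given in electronic energy, in the gas phase, at B3LYP-D3(BJ)/def2-SVP.

The shifts come ahead of the barriers themselves. Take the dispersion term to begin with: at B3LYP-D3(BJ)/def2-SVP, in electronic energy, the D3(BJ) dispersion term lowers the barrier, counted from the separated molecules, by 9.3 kcal/mol. Now for a change of method on the fixed structures: with B3LYP-D3(BJ)/def2-SVP as the reference, M06-2X/6-311+G(d,p)//B3LYP-D3(BJ)/def2-SVP gives a barrier, counted from the separated molecules, that is 4.9 kcal/mol higher, in electronic energy in the gas phase. Keeping that method and changing its basis set, with B3LYP-D3(BJ)/def2-SVP as the reference, M06-2X/def2-TZVP//B3LYP-D3(BJ)/def2-SVP gives a barrier, counted from the separated molecules, that is 11.3 kcal/mol higher, in electronic energy in the gas phase. Turning to a further level on the same structures, with B3LYP-D3(BJ)/def2-SVP as the reference, ωB97X-D/def2-SVP//B3LYP-D3(BJ)/def2-SVP gives a barrier, counted from the separated molecules, that is 5.4 kcal/mol higher, in electronic energy in the gas phase.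

What do the barriers look like, then, in the same order? The optimised structures themselves carry a 13.4 kcal/mol barrier above the separated molecules, in electronic energy at B3LYP-D3(BJ)/def2-SVP in the gas phase. With the dispersion term taken out, the step has a 22.7 kcal/mol barrier above the separated molecules, in electronic energy at B3LYP/def2-SVP//B3LYP-D3(BJ)/def2-SVP in the gas phase. Next stands an 18.3 kcal/mol barrier above the separated molecules, in electronic energy at M06-2X/6-311+G(d,p)//B3LYP-D3(BJ)/def2-SVP in the gas phase. Its partner with the other basis set comes out as a 24.7 kcal/mol barrier above the separated molecules, in electronic energy at M06-2X/def2-TZVP//B3LYP-D3(BJ)/def2-SVP in the gas phase. The last single point delivers an 18.8 kcal/mol barrier above the separated molecules, in electronic energy at ωB97X-D/def2-SVP//B3LYP-D3(BJ)/def2-SVP in the gas phase.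

Now the far end of the path, the product `COC1=C(C)OS[C@]1(C)C(=O)C(F)(F)F`, a five-membered ring with sulfur and oxygen bonded to each other. The level of the geometry assigns it a -64.2 kcal/mol reaction energy between the separate, relaxed molecules of the two sides, in electronic energy at B3LYP-D3(BJ)/def2-SVP in the gas phase. With the dispersion term taken out, the entry is a -54.4 kcal/mol reaction energy between the separate, relaxed molecules of the two sides, in electronic energy at B3LYP/def2-SVP//B3LYP-D3(BJ)/def2-SVP in the gas phase. The next single point has a -65.1 kcal/mol reaction energy between the separate, relaxed molecules of the two sides, in electronic energy at M06-2X/6-311+G(d,p)//B3LYP-D3(BJ)/def2-SVP in the gas phase. Its partner with the other basis set has a -54.5 kcal/mol reaction energy between the separate, relaxed molecules of the two sides, in electronic energy at M06-2X/def2-TZVP//B3LYP-D3(BJ)/def2-SVP in the gas phase. The series closes with a -68.9 kcal/mol reaction energy between the separate, relaxed molecules of the two sides, in electronic energy at ωB97X-D/def2-SVP//B3LYP-D3(BJ)/def2-SVP in the gas phase.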